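Look at what sits on the reacting atoms in `FC(F)[C:1]#[N+:5][S-:8].CC[C:4]#[C:7]C(=O)OC>>CC[c:4]1[c:1](C(F)F)[n:5][s:8][c:7]1C(=O)OC`. C1 carries a difluoromethyl group and a triple bond to N5, and N5 is bonded to S8, which bears the negative charge. C4 carries an ethyl group and C7 carries the ester group, and a triple bond joins C4 and C7. Which new bonds must appear? Two bonds form, C1-C4 and S8-C7.

The step drawn here, read from left to right, is a 1,3-dipolar cycloaddition of a nitrile sulfide to an alkyne.

What barrier would you read from the structures alone? The forecaster reasoned that the difluoromethyl group and the ester group would both withdraw electron density. It concluded that this poor electronic match should keep the barrier from being very small. It argued that a nitrile sulfide should be a reactive dipole with a weak nitrogen-sulfur bond, and that the alkyne should reach the saddle point with modest distortion. The forecaster expected the step to release energy. It reasoned that two pi bonds would be traded for two new sigma bonds, and that the high-energy dipole would be consumed.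

For what follows, energies are given in electronic energy at ωB97M-V/def2-TZVP//B3LYP-D3(BJ)/def2-SVP in the gas phase, unless something else is named, and a barrier is counted from the separated molecules. How high is the climb, then? The calculation gives a barrier of 7.3 kcal/mol in electronic energy above the separated molecules at ωB97M-V/def2-TZVP//B3LYP-D3(BJ)/def2-SVP in the gas phase. The blind forecast of 10.5 kcal/mol for the barrier in electronic energy above the separated molecules at ωB97M-V/def2-TZVP//B3LYP-D3(BJ)/def2-SVP in the gas phase was 3.2 kcal/mol too high.

What comes next beyond the bare electronic energy? You reach a barrier of 7.9 kcal/mol in electronic energy with zero-point energy above the separated molecules at ωB97M-V/def2-TZVP//B3LYP-D3(BJ)/def2-SVP in the gas phase. The next rung of the ladder is a barrier of 7.6 kcal/mol in enthalpy above the separated molecules at ωB97M-V/def2-TZVP//B3LYP-D3(BJ)/def2-SVP in the gas phase. Go on one rung and you meet a barrier of 21.7 kcal/mol in free energy (harmonic, 1 atm) above the separated molecules at ωB97M-V/def2-TZVP//B3LYP-D3(BJ)/def2-SVP in the gas phase. Treat the low modes another way and you have a barrier of 22.0 kcal/mol in free energy (low modes after Grimme, 1 atm) above the separated molecules at ωB97M-V/def2-TZVP//B3LYP-D3(BJ)/def2-SVP in the gas phase.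

The standard state of a free energy for dissolved species is the reference concentration at which every species is taken to stand. Switch to that reference and you read a barrier of 19.8 kcal/mol in free energy (harmonic, 1 M) above the separated molecules at ωB97M-V/def2-TZVP//B3LYP-D3(BJ)/def2-SVP in the gas phase. With the low modes treated the other way as well, the saddle point stands at a barrier of 20.1 kcal/mol in free energy (low modes after Grimme, 1 M) above the separated molecules at ωB97M-V/def2-TZVP//B3LYP-D3(BJ)/def2-SVP in the gas phase.

Now hold the structures still and change the method.

Keeping the structures of the saddle point and of the minima on both sides as B3LYP-D3(BJ)/def2-SVP gave them, the barrier in electronic energy above the separated molecules in the gas phase is 2.4 kcal/mol at B3LYP-D3(BJ)/def2-SVP, 2.6 kcal/mol at PBE0-D3(BJ)/def2-SVP, 9.2 kcal/mol at ωB97X-D/6-311+G(d,p) and 7.3 kcal/mol at ωB97M-V/def2-TZVP. Step by step, going from B3LYP-D3(BJ)/def2-SVP to PBE0-D3(BJ)/def2-SVP//B3LYP-D3(BJ)/def2-SVP, in electronic energy in the gas phase, moves the barrier, counted from the separated molecules, by 0.2 kcal/mol, which counts as about the same. Likewise, going from B3LYP-D3(BJ)/def2-SVP to ωB97X-D/6-311+G(d,p)//B3LYP-D3(BJ)/def2-SVP, in electronic energy in the gas phase, raises the barrier, counted from the separated molecules, by 6.8 kcal/mol.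

Where does the step lead? The path closes with a -92.0 kcal/mol reaction energy in electronic energy between the minima at the two ends of the path at ωB97M-V/def2-TZVP//B3LYP-D3(BJ)/def2-SVP in the gas phase. The geometry's own method has a -84.3 kcal/mol reaction energy in electronic energy between the minima at the two ends of the path at B3LYP-D3(BJ)/def2-SVP in the gas phase. A second count has a -98.9 kcal/mol reaction energy in electronic energy between the separate, relaxed molecules of the two sides at ωB97M-V/def2-TZVP//B3LYP-D3(BJ)/def2-SVP in the gas phase. The blind forecast of -72.0 kcal/mol for the reaction energy in electronic energy between the separate, relaxed molecules of the two sides at ωB97M-V/def2-TZVP//B3LYP-D3(BJ)/def2-SVP in the gas phase was 26.9 kcal/mol too high.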